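In `C[B@@H-:7](c1c(F)c(F)c(F)c(F)c1F)[N+:8](C)=[CH2:3]>>C[B:7](c1c(F)c(F)c(F)c(F)c1F)[N:8](C)[CH3:3]`, H7-C3 has to form and B7-H7 has to break. The step drawn here, read from left to right, is a hydride shift from boron to carbon in the Lewis adduct of a borane and an imine. The step starts from the Lewis adduct of the borane and the imine, and the B-N bond stays; the saddle point and the path are computed here for that adduct alone, in the gas phase.

What do the drawn structures put around these atoms? B7 carries a methyl group, a pentafluorophenyl ring, H7 and N8, and it bears the formal negative charge. N8 bears the formal positive charge, a methyl group and the double bond to C3, a methylene end. B7 and C3 are both joined to N8, so H7 moves between two neighbours of N8. On the right of the arrow B7 has three neighbours and no formal charge, N8 has no formal charge either, and C3-N8 drops to a single bond.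

What has to be known now is where H7 stands at the saddle point. The starting structure has B7-H7 measuring 1.22 Å at the reactant end of the path, and the optimised saddle point has H7-C3 at 1.91 Å and B7-H7 at 1.26 Å at the transition state. For scale, the step ends with H7-C3 measuring 1.10 Å at the product end of the path.

Distances alone settle little for a sceptic. Charges are IAO charges and bond orders are Wiberg bond orders in the IAO basis, at B3LYP-D3(BJ)/def2-SVP. How much bonding does H7 share with each partner at the saddle point? The calculation has an H7-C3 bond order of 0.11 at the transition state and a B7-H7 bond order of 0.77. How far has each bond travelled, then? H7-C3 has covered 11% of the way to its product bond order, and B7-H7 has covered 19% of the way to its product bond order. And what of the bonds around N8? The same structure carries a C3-N8 bond order of 1.52 and a B7-N8 bond order of 0.62.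

Where does this place the saddle point between the two ends? The two forming and breaking bonds have made 15% of their change in bond order on average, with a synchronicity of 0.73 at the transition state. The saddle point is early, and along the path the bonds change in one stage.

Which way does charge shift on the travelling atom and its destination? H7 starts with a charge of -0.03 e on H7 at the reactant end of the path and reaches the saddle point with a charge of 0.02 e on H7 at the transition state. C3 starts with a charge of -0.06 e on C3 at the reactant end of the path and reaches it with a charge of 0.01 e on C3 at the transition state.

Is this saddle point a true one, and what moves in it? The structure has a single imaginary frequency of 341i cm-1. H7-C3 makes up 98% of the stretching of the two forming and breaking bonds in the imaginary mode, and B7-H7 makes up 2% of the stretching of the two forming and breaking bonds in the imaginary mode.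

How high is the climb to this point? What follows is electronic energy at ωB97M-V/def2-TZVP on geometries from B3LYP-D3(BJ)/def2-SVP in the gas phase, with each barrier counted from the minimum at the reactant end of the path, wherever nothing else is named. The calculation gives a 28.5 kcal/mol barrier at ωB97M-V/def2-TZVP//B3LYP-D3(BJ)/def2-SVP in the gas phase, in electronic energy, above the minimum at the reactant end of the path. And where does the step end? The path closes with a -31.9 kcal/mol reaction energy at ωB97M-V/def2-TZVP//B3LYP-D3(BJ)/def2-SVP in the gas phase, in electronic energy, between the minima at the two ends of the path.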